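At the reactant end of the path, before any bond has started to change, both molecules are intact. The reaction as drawn is `CC(Cl)=[C:3]=[O:7].O=[C:2]=[CH:8]C(F)(F)F>>C/C(Cl)=[C:3]1\[O:7][C:2](=O)[C@@H:8]1C(F)(F)F`. As drawn, from left to right, this step is a [2+2] cycloaddition of two ketenes to a 4-alkylidene beta-lactone (the diketene type).

One of the two ketenes is `CC(Cl)=[C:3]=[O:7]`. Its C3 is the central ketene carbon, with a double bond to O7 and a double bond to an unlabelled carbon. That unlabelled carbon bears a chlorine atom and a methyl group, so both of these groups stand next to C3 and neither stands on it. The other ketene is `O=[C:2]=[CH:8]C(F)(F)F`. Here C2 is the central ketene carbon, with a double bond to an unlabelled oxygen and a double bond to C8. C8 is the terminal ketene carbon, and it bears one hydrogen and a trifluoromethyl group.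

The two molecules use different parts of their ketene units. From the chlorinated ketene, the carbon-oxygen double bond C3-O7 takes part. From the fluorinated ketene, the carbon-carbon double bond C8-C2 takes part. Two bonds form: C8-C3 joins the terminal carbon of one ketene to the central carbon of the other, and C2-O7 joins the central carbon of that same ketene to the oxygen of its partner. In the same step, C8-C2 drops to a single bond and C3-O7 drops to a single bond. No atom leaves either molecule, and the product holds every atom of the two ketenes.

That product is `C/C(Cl)=[C:3]1\[O:7][C:2](=O)[C@@H:8]1C(F)(F)F`. It is drawn with a four-membered ring made of three carbons and one oxygen. Going round this ring, one meets C3, O7, C2 and C8 in turn. C3 keeps its double bond to the carbon with the chlorine atom and the methyl group, and this double bond now stands outside the ring. C2 keeps its unlabelled oxygen as a carbonyl group. O7 is now the ring oxygen, bonded to C3 and C2. C8 keeps its hydrogen and its trifluoromethyl group, and it is drawn as a stereocentre.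

How far a bond has come means the share that it has made of its change in Wiberg bond order between the path's two ends; energies are electronic, at B3LYP-D3(BJ)/def2-SVP, in the gas phase, counted from the complex of the two partners. The barrier comes to 26.6 kcal/mol, the reaction energy to -29.0 kcal/mol. The saddle point has C8-C3 at 1.86 Å (bond order 0.51) and C2-O7 at 2.30 Å (bond order 0.14). The 251 steps of its class, computed alike, have a median of 33% for how far the two forming bonds have come at the saddle point, and eight of ten lie between 26% and 44%; here it is 33% on the mean: this step lies inside that span. Cut in two at their median reaction energy, -30.8 kcal/mol, these steps part so: the more downhill half has its saddle points at a median of 28%, the other half at 39%: in this class the bonds have come less far at the saddle points of the more downhill steps; this step is of the less downhill half. Three classes computed alike, in the order of their median reaction energies, each with that median and with the median of how far the bonds have come at its saddle points: 118 steps of the kind a 1,3-dipolar cycloaddition of a nitrile oxide to an alkyne: -76.2 kcal/mol, 18%; this step's own class, 251 steps: -30.8 kcal/mol, 33%; 58 steps of the kind a 1,5-electrocyclisation of a vinyldiazo compound to a 3H-pyrazole: -2.4 kcal/mol, 41%. Over the steps of this step's class the bond in C8-C3's place is the further along at the saddle point in 97 of every 100, the one in C2-O7's place in 0; in 3 the two are level or no call can be made; in this step C8-C3 is the further along. Within 11 points of the median of this step's class: there lie eight of ten or more of its steps, and so much a next step of the class has to allow for; less far the more downhill that next step is. At the more reliable ωB97M-V/def2-TZVP the median reaction energy for the 1,5-electrocyclisation of a vinyldiazo compound to a 3H-pyrazole would be about -9 kcal/mol in place of -2.4 kcal/mol.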